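The forecaster had the drawn structures in front of it, along with the bonds that change, the level and the medium. It had no number from the calculation: no energy, no distance, no bond order. That is roughly how a synthetic chemist meets a new step on the page. The step as drawn is `C[BH-:6](C)[O+:2]=[CH:9]Cc1ccc(C(F)(F)F)cc1>>C[B:6](C)[O:2][CH2:9]Cc1ccc(C(F)(F)F)cc1`. The step drawn here, read from left to right, is a hydride shift from boron to carbon in the Lewis adduct of a borane and a carbonyl compound.

Read the left side with a pencil. B6 carries two methyl groups, H6 and O2, and it bears a formal negative charge. O2 bears a formal positive charge and is double bonded to C9. C9 carries one hydrogen and a methylene, and that methylene leads to a benzene ring with a trifluoromethyl group at the opposite ring position. On the right side the former H6 sits on C9. So H6-C9 forms and B6-H6 breaks, while C9-O2 drops to a single bond. B6-O2 is drawn single on both sides. Boron and oxygen carry no formal charge in the product.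

The forecaster reasoned that the loss of both formal charges would give the step a large driving force. It thought that the two methyl groups would make B6 a center that gives up its hydrogen easily. It judged that C9, with a single alkyl neighbour, would be open and strongly electrophilic. The forecaster assumed that the trifluoromethyl group on the remote ring could pull a little extra positive charge onto C9. The forecaster concluded that all this should ease the shift, and it guessed a figure for the barrier. It expected an early transition state, with the boron-hydrogen bond modestly stretched and the new carbon-hydrogen contact still long. It guessed a distance for each of these two bonds as well.

Now the calculation. Energies are given in electronic energy at ωB97M-V/def2-TZVP//B3LYP-D3(BJ)/def2-SVP in the gas phase, unless something else is named, and a barrier is counted from the minimum at the reactant end of the path. With the saddle point and the minima on both sides kept as optimised at B3LYP-D3(BJ)/def2-SVP, the barrier in electronic energy above the minimum at the reactant end of the path in the gas phase comes to 10.5 kcal/mol at B3LYP-D3(BJ)/def2-SVP, 11.4 kcal/mol at B3LYP/6-31G(d), 9.2 kcal/mol at PBE0-D3(BJ)/def2-SVP, 10.0 kcal/mol at ωB97X-D/6-311+G(d,p) and 9.7 kcal/mol at ωB97M-V/def2-TZVP. The blind forecast of 7.0 kcal/mol for the barrier in electronic energy above the minimum at the reactant end of the path at ωB97M-V/def2-TZVP//B3LYP-D3(BJ)/def2-SVP in the gas phase came out 2.7 kcal/mol too low. Across the whole step the calculation has a reaction energy in electronic energy between the minima at the two ends of the path at ωB97M-V/def2-TZVP//B3LYP-D3(BJ)/def2-SVP in the gas phase that comes to -49.5 kcal/mol.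

Next comes the geometry of the crossing point. The optimised saddle point has a single imaginary frequency of 252i cm-1. Along the path the bonds change in one stage. On the boron side, the reactant end of the path has a B6-H6 distance of 1.23 Å at the reactant end of the path, and the transition state has a B6-H6 distance of 1.25 Å at the transition state. The forecast of 1.32 Å for B6-H6 came out 0.07 Å too long, which counts as a hit. On the carbon side, the product end of the path has an H6-C9 distance of 1.10 Å at the product end of the path, and the transition state has an H6-C9 distance of 1.91 Å at the transition state. The forecast of 1.50 Å for H6-C9 came out 0.41 Å too short.

Now the motion across the saddle point. H6-C9 makes up 97% of the stretching of the two forming and breaking bonds in the imaginary mode, and B6-H6 makes up 3% of the stretching of the two forming and breaking bonds in the imaginary mode.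

That leaves the bookkeeping of bonds and atoms. By bond order is meant the Wiberg bond order in the IAO basis, by charge the IAO charge, at B3LYP-D3(BJ)/def2-SVP. For boron, the calculation has B6 with a charge of 0.09 e at the reactant end of the path and B6 with a charge of 0.17 e at the transition state. For the migrating hydrogen, it has H6 with a charge of -0.07 e at the reactant end of the path and H6 with a charge of -0.01 e at the transition state. For the receiving carbon, the figures are C9 with a charge of 0.29 e at the reactant end of the path and C9 with a charge of 0.31 e at the transition state. Around the oxygen, the structure at the saddle point has C9-O2 with a bond order of 1.54 and B6-O2 with a bond order of 0.38. On the migrating hydrogen, it has H6-C9 with a bond order of 0.10 and B6-H6 with a bond order of 0.79.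

How far have the two bonds come at that point? H6-C9 has made 10% of its change in bond order, and B6-H6 has made 16% of its change in bond order. On average the two forming and breaking bonds stand at 13% of their change in bond order. The blind forecast that the transition state would be early holds: this is an early transition state.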